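`[CH:8]#[N+:1][CH2-:4].NC(=O)[CH:7]=[CH2:9]`

Hydrogen apart, the amide group on C7 of `NC(=O)[CH:7]=[CH2:9]` is the one substituent at the reacting atoms. Its carbonyl carbon is bonded directly to C7, and its nitrogen bears two hydrogens. C7 itself carries one hydrogen, and C9, at the other end of the carbon-carbon double bond, is an unsubstituted methylene end. The partner, `[CH:8]#[N+:1][CH2-:4]`, is a chain of three heavy atoms. C8 bears one hydrogen and is joined by a triple bond to N1, which carries a formal positive charge. N1 is joined by a single bond to C4, a methylene carbon with a formal negative charge. The two ends of this chain, C8 and C4, carry hydrogen alone.

The whole step is written `[CH:8]#[N+:1][CH2-:4].NC(=O)[CH:7]=[CH2:9]>>NC(=O)[C@H:7]1[CH2:4][N:1]=[CH:8][CH2:9]1`. Two bonds form, and each joins an end of the chain to an end of the carbon-carbon double bond: C8-C9 forms between the chain's one-hydrogen carbon and the methylene end, and C4-C7 forms between the chain's methylene carbon and the amide-bearing carbon. C9-C7 drops to a single bond in the same step. Neither molecule gives up an atom, and the product holds every atom of both.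

That product, `NC(=O)[C@@H:7]1[CH2:9][CH:8]=[N:1][CH2:4]1`, is a five-membered ring of one nitrogen and four carbons. Going round it from the amide-bearing carbon, the ring atoms are C7, C4, N1, C8 and C9, and C9 is bonded back to C7. A double bond joins N1 and C8, and C8 keeps its one hydrogen. C4 is now a ring methylene between N1 and C7, and C9 a ring methylene between C8 and C7. The amide group stays on C7, now a saturated ring carbon with one hydrogen, drawn as a stereocentre. The formal charges of the chain are gone, and the product is drawn neutral at every atom.

This reaction's class has a card, which rests on 30 reactions of our own computing; each is, as drawn, a 1,3-dipolar cycloaddition of a nitrile ylide to an alkene, and has a path that joins its two ends; all of them are computed here along the path that bonds the substituted carbon of the alkene to the ylide carbon of the dipole, and pair a nitrile ylide with a 1,1-disubstituted alkene or a monosubstituted alkene. A barrier counts from the separated molecules; all energies are electronic, at ωB97M-V/def2-TZVP//B3LYP-D3(BJ)/def2-SVP in the gas phase. The card's barriers have a median of 5.5 kcal/mol; eight of ten lie between -1.1 kcal/mol and 11.5 kcal/mol. How far such an estimate carries, the members show: left out in turn and given the median of the others, they are missed by 4.8 kcal/mol on the mean; for 17% of them the estimate lies within two kcal/mol. Left out in its turn, this reaction is given 6.0 kcal/mol. The calculation gives a barrier of 0.8 kcal/mol. This barrier lies inside the span in which eight of ten of the card's barriers lie. At 5.2 kcal/mol too high, the estimate's miss is about as large as the card's mean error of 4.8 kcal/mol. At the saddle point, for C8-C9 eight of ten of the card's reactions have 2.30 Å to 2.39 Å, the card estimates 2.34 Å, and the calculation gives 2.31 Å; for C4-C7 eight of ten of the card's reactions have 2.47 Å to 2.79 Å, the card estimates 2.57 Å, and the calculation gives 2.67 Å. As judged by how far its bonds have changed, the saddle point is early.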